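Let us put the step on the board: `O=C1CC[N+:5](=[CH2:1])[N-:4]1.C/[N:7]=[CH:8]/CC(F)F>>C[N:7]1[CH2:1][N:5]2CCC(=O)[N:4]2[C@H:8]1CC(F)F`. We begin with the ring on the left. It has five atoms: a carbonyl carbon, two methylene carbons and two neighbouring nitrogens, N4 and N5. N4 carries the formal negative charge and is bonded directly to the carbonyl carbon. N5 carries the formal positive charge, is bonded to one of the ring's methylene carbons, and holds C1, a methylene end outside the ring, by a double bond. So the reacting atoms of this partner run C1, N5, N4 in a row, with N5 in the middle. The other partner is an open chain, with N7 and C8 joined by a double bond. N7 carries a methyl group. C8 carries a hydrogen and a difluoroethyl group: the carbon next to C8 is a methylene carbon, and the one beyond it bears the two fluorine atoms.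

As drawn, from left to right, this step is a 1,3-dipolar cycloaddition of an azomethine imine to an imine.

Reading across to the right-hand side, we find C1 bonded to N7 and N4 bonded to C8, so C1-N7 and N4-C8 are new bonds. C1-N5 drops to a single bond, and N7-C8 drops to a single bond. The product as drawn has two five-membered rings sharing a nitrogen-nitrogen bond, and its formal charges are gone. Two matters stay open as we stand here: where the transition state lies, and in what sequence the two new bonds appear.

We fix our terms for the walk along the path: the setting, unless another is named: electronic energy, B3LYP-D3(BJ)/def2-SVP, the gas phase, with a barrier measured from the complex of the two partners. And for the bonds, by bond order is meant the Wiberg bond order in the IAO basis.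

Our eyes go to C1 and N7, and to N4 and C8: at 2% of the stretch of the path in which the bonds change, the electronic energy at B3LYP-D3(BJ)/def2-SVP in the gas phase is 4.2 kcal/mol above the complex of the two partners, with C1-N7 at 2.56 Å (bond order 0.07), N4-C8 at 2.62 Å (0.06).

Where does the transition state lie? The transition state lies at 38% of the stretch of the path in which the bonds change.

We keep watching C1 and N7, and N4 and C8: at 38% of the stretch of the path in which the bonds change, the electronic energy at B3LYP-D3(BJ)/def2-SVP in the gas phase is 11.8 kcal/mol above the complex of the two partners, with C1-N7 at 1.92 Å (bond order 0.46), N4-C8 at 2.38 Å (0.22). In the calculation the climb to this saddle point comes out as a barrier of 11.8 kcal/mol at B3LYP-D3(BJ)/def2-SVP in the gas phase, in electronic energy, above the complex of the two partners. Right beside it stands a barrier of 13.6 kcal/mol at ωB97M-V/def2-TZVP//B3LYP-D3(BJ)/def2-SVP in the gas phase, in electronic energy, above the complex of the two partners.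

Which of the two new bonds has come further at the transition state? At the transition state, N4-C8 is less advanced than C1-N7.

And how far have the two of them come there? At the transition state the two forming bonds stand, on average, at 34% of their change in bond order; under 40% counts as early and over 60% as late, so it is early; the per cent of the stretch measures something else, the place on the way.

Do C1-N7 and N4-C8 change together, or one after the other? Along the path C1-N7 changes before N4-C8. C1-N7 has made half of its change by 40% of the stretch of the path in which the bonds change, and N4-C8 has made half of its change by 68% of that stretch. Along the path the bonds change in one stage.

From the point at 38% of the stretch of the path in which the bonds change, the energy has 31.7 kcal/mol yet to fall to the minimum at the product end of the path. The calculation gives a reaction energy of -19.9 kcal/mol at B3LYP-D3(BJ)/def2-SVP in the gas phase, in electronic energy, between the minima at the two ends of the path.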